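The bonds to be made in `[CH:1]#[N+:7][CH2-:6].COC(=O)c1ccc([C:9]#[CH:8])cc1>>COC(=O)c1ccc([C:9]2=[CH:8][CH2:6][N:7]=[CH:1]2)cc1` are C1-C9 and C6-C8, and no bond as drawn has to break. In the ylide, N7 carries the positive formal charge and stands between C1, which bears one hydrogen, and C6, the methylene end, which bears the negative formal charge. In the alkyne, C9 holds the benzene ring with its ester group and C8 holds a hydrogen. C1 therefore ends up on the substituted carbon of the alkyne and C6 on the terminal one. C9-C8, triple in the alkyne, stands as a double bond in the product, and so does C1-N7, triple in the ylide. The product carries a five-membered ring with one nitrogen in it. As drawn, from left to right, this step is a 1,3-dipolar cycloaddition of a nitrile ylide to an alkyne.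

How high is the barrier of this step, from which point is it counted, and how far does the number move with the level of theory? What follows is electronic energy at ωB97M-V/def2-TZVP on geometries from B3LYP-D3(BJ)/def2-SVP in the gas phase wherever nothing else is named, with each barrier counted from the separated molecules. For the saddle point of this step, the calculation gives a barrier of 8.5 kcal/mol in electronic energy above the separated molecules at ωB97M-V/def2-TZVP//B3LYP-D3(BJ)/def2-SVP in the gas phase. The two molecules also form a complex at the reactant end of the path, and this minimum is a second starting point for the count. The same saddle point carries a barrier of 11.0 kcal/mol in electronic energy above the complex of the two partners at ωB97M-V/def2-TZVP//B3LYP-D3(BJ)/def2-SVP in the gas phase. How far apart do the two zeros lie on the level of the geometries? Counted from the complex of the two partners the barrier in electronic energy at B3LYP-D3(BJ)/def2-SVP in the gas phase is 3.7 kcal/mol higher than counted from the separated molecules. Keep basis-set superposition in mind: with a double-zeta basis, partners that sit close use each other's basis functions, so the complex and the saddle point both come out a few kcal/mol too low relative to the separated molecules.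

The next question concerns the method. If the structures stay as they are, what does each level make of the barrier? With the saddle point and the minima on both sides kept as optimised at B3LYP-D3(BJ)/def2-SVP, the barrier in electronic energy above the separated molecules in the gas phase comes to 6.0 kcal/mol at B3LYP-D3(BJ)/def2-SVP, 9.8 kcal/mol at B3LYP/6-31G(d), 4.5 kcal/mol at B3LYP-D3(BJ)/6-31G(d), 6.8 kcal/mol at M06-2X/6-31G(d) and 8.5 kcal/mol at ωB97M-V/def2-TZVP. Each of these values also has its own distance from the level of the geometries. Going from B3LYP-D3(BJ)/def2-SVP to B3LYP/6-31G(d)//B3LYP-D3(BJ)/def2-SVP, in electronic energy in the gas phase, raises the barrier, counted from the separated molecules, by 3.8 kcal/mol. In the same way, going from B3LYP-D3(BJ)/def2-SVP to B3LYP-D3(BJ)/6-31G(d)//B3LYP-D3(BJ)/def2-SVP, in electronic energy in the gas phase, lowers the barrier, counted from the separated molecules, by 1.5 kcal/mol. For the third comparison, going from B3LYP-D3(BJ)/def2-SVP to M06-2X/6-31G(d)//B3LYP-D3(BJ)/def2-SVP, in electronic energy in the gas phase, moves the barrier, counted from the separated molecules, by 0.8 kcal/mol, which counts as about the same.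

Where does the step lead? The path ends at the ring `COC(=O)c1ccc(C2=CCN=C2)cc1`. The step has a reaction energy of -92.6 kcal/mol in electronic energy between the minima at the two ends of the path at ωB97M-V/def2-TZVP//B3LYP-D3(BJ)/def2-SVP in the gas phase. The path also has a reaction energy of -88.3 kcal/mol in electronic energy between the minima at the two ends of the path at B3LYP-D3(BJ)/def2-SVP in the gas phase.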